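`COC(=O)[CH:6]=[N+:5]=[N-:1].C/[N:4]=[CH:7]/CCC#N`

On the left, C6 of the diazo compound `COC(=O)[CH:6]=[N+:5]=[N-:1]` carries a hydrogen and a methyl ester group, and its nitrogen chain runs from C6 through N5 to the terminal N1, with a formal positive charge on N5 and a formal negative charge on N1. In the imine `C/[N:4]=[CH:7]/CCC#N`, N4 bears a methyl group, while C7 bears a hydrogen and a chain of two methylene groups that ends in a cyano group. On the right stands one molecule, `COC(=O)[C@@H:6]1[N:5]=[N:1][N:4](C)[C@H:7]1CCC#N`. The step drawn here, read from left to right, is a 1,3-dipolar cycloaddition of a diazo compound to an imine. The product contains a ring of five atoms, in the sequence C6, N5, N1, N4, C7. Two bonds are new on the product side: C6-C7 joins the diazo carbon to the imine carbon, and N1-N4 joins the terminal nitrogen to the imine nitrogen. No pair of atoms bonded in the reactants is parted in the product. C6-N5 drops to a single bond, and C7-N4 drops to a single bond. The formal charges on N5 and N1 are absent from the product. The ester group and the cyano-bearing chain stand on neighbouring ring carbons, C6 and C7, both drawn as stereocentres. N4 is bonded to N1, C7 and its methyl carbon. One set of geometries, optimised at B3LYP-D3(BJ)/def2-SVP, serves both levels; all energies are electronic energies in the gas phase; by reaction energy is meant the difference between the separate, relaxed molecules of the two sides. At B3LYP/def2-SVP this step's reaction energy is -11.7 kcal/mol; at B3LYP-D3(BJ)/def2-SVP it is -20.8 kcal/mol, a shift of -9.1 kcal/mol. Within the class, over 68 counted steps, the median shift is -7.8 kcal/mol, with eight of ten between -9.2 kcal/mol and -6.0 kcal/mol; among those counted, this step lies inside that span. With a further step of this class in hand, take 7.8 kcal/mol off the value at B3LYP/def2-SVP, and the result estimates its reaction energy at B3LYP-D3(BJ)/def2-SVP, allowing 1.8 kcal/mol (how far the span above reaches from its median); the margin is on the shift between the two levels alone, not on how accurate either level is. This step by the rule: -11.7 kcal/mol less 7.8 kcal/mol comes to -19.5 kcal/mol; at B3LYP-D3(BJ)/def2-SVP the calculation gives -20.8 kcal/mol, 1.3 kcal/mol away, inside the margin.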